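Start with the bonds: in `Cc1ccc(-[c:2]2[n:4][s:3][c:6](=O)[o:9]2)cc1>>Cc1ccc([C:2]#[N+:4][S-:3])cc1.O=[C:6]=[O:9]`, C2-O9 breaks and S3-C6 breaks. The step drawn here, read from left to right, is a loss of carbon dioxide from a 1,3,4-oxathiazol-2-one to a nitrile sulfide.

What do you have on the left? One molecule, a five-membered ring with a para-methylphenyl group on one of its carbons. Walk round that ring with me. C2 carries the para-methylphenyl group and is bonded to N4 and to O9. N4 is bonded to S3, S3 to C6, and C6 to O9, which brings you back to C2. C6 also bears a carbonyl oxygen outside the ring, the one oxygen of the molecule without a label.

What sits on the reacting atoms, then? On C2 the aryl group, on C6 that carbonyl oxygen, and on N4 and S3 nothing beyond their neighbours in the ring. The methyl group stands at the para position of the benzene ring, and it is bonded to none of the reacting atoms.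

Now cut the ring. C2-O9 and S3-C6 share no atom, so removing both gives two fragments. Of the five ring atoms, three go to one fragment and two to the other. Which atoms go where? C2, N4 and S3 stay joined in one fragment, which keeps the aryl group on C2. C6 and O9 stay joined in the other, which keeps the carbonyl oxygen on C6.

What do those fragments look like on the right? The one with C2 is the nitrile sulfide, an open chain running from the aryl group through C2 and N4 to S3. C2-N4 is drawn there as a triple bond, N4 has a formal positive charge and S3 has a formal negative charge. The one with C6 is carbon dioxide, with O9 and the former carbonyl oxygen each doubly bonded to C6, so C6-O9 gains double-bond character. One ring molecule goes in, and two open molecules come out.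

Energies are electronic, at B3LYP-D3(BJ)/def2-SVP in the gas phase, counted from the minimum at the reactant end of the path; how far a bond has come means the share made of its change in Wiberg bond order between the path's two ends. 33.5 kcal/mol is the barrier, +8.5 kcal/mol the reaction energy. The saddle point has C2-O9 at 2.05 Å (bond order 0.27) and S3-C6 at 2.19 Å (bond order 0.53). There the two breaking bonds have come 62% of their way on the mean; in its class, 144 steps computed alike, the median is 62% and eight of ten lie between 61% and 62%: this step lies at the upper edge of that span, within a point of its end. These steps split at their median reaction energy, +8.4 kcal/mol: the less uphill half has its saddle points at a median of 62%, the other half at 62%: within a point of each other: in this class the two halves do not part; this step is of the more uphill half. Taken class by class, 116 classes computed alike: the classes' saddle points lie at a median of 27% in the third with the most downhill median reaction energies (-107.7 kcal/mol to -31.9 kcal/mol), 40% in the middle third, 51% in the third at the uphill end (-6.0 kcal/mol to +37.8 kcal/mol); this step's class, at +8.4 kcal/mol, belongs to the last third; for related steps textbooks know this direction, the more downhill the earlier the saddle point, as the Hammond postulate. Over the steps of this step's class the bond in C2-O9's place is the further along at the saddle point in 100 of every 100, the one in S3-C6's place in 0; in 0 the two are level or no call can be made; in this step C2-O9 is the further along. Eight of ten or more of the steps of this step's class keep within one point of its median; allow for as much on a next step of the class. B3LYP-D3(BJ)/def2-SVP puts this step's barrier too low: on the same geometries ωB97M-V/def2-TZVP gives 41.1 kcal/mol. ωB97M-V/def2-TZVP also gives this step a reaction energy of +17.2 kcal/mol, though it may overshoot there. At ωB97M-V/def2-TZVP the median reaction energy for this step's class would be about +17 kcal/mol in place of +8.4 kcal/mol.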